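Start with what is attached to the reacting atoms. In the azide `CS(=O)(=O)[N:5]=[N+:2]=[N-:6]` a methylsulfonyl group sits on N5, N2 is the central nitrogen, and N6 is the terminal nitrogen with nothing further attached. In the enol ether `CO[C:3](C)=[CH2:8]` C3 carries a methoxy group and a methyl group, and C8 is a methylene end with two hydrogens.

Which pairings are open? Two nitrogen ends meet two carbon ends, so there are two ways to join them. One is the substituted carbon at terminal nitrogen path, `CS(=O)(=O)[N:5]=[N+:2]=[N-:6].CO[C:3](C)=[CH2:8]>>CO[C@:3]1(C)[N:6]=[N:2][N:5](S(C)(=O)=O)[CH2:8]1`: N5-C8 forms and N6-C3 forms, giving `CO[C@@]1(C)CN(S(C)(=O)=O)N=N1`. The other is the substituted carbon at substituted nitrogen path, `CS(=O)(=O)[N:5]=[N+:2]=[N-:6].CO[C:3](C)=[CH2:8]>>CO[C@:3]1(C)[N:5](S(C)(=O)=O)[N:2]=[N:6][CH2:8]1`: N5-C3 forms and N6-C8 forms, giving `CO[C@@:3]1(C)[CH2:8][N:6]=[N:2][N:5]1S(C)(=O)=O`. On each path C3-C8 drops to a single bond, N5-N2 drops to a single bond, and a ring of five atoms closes from N5, N2, N6, C3 and C8. The two rings differ in where the sulfonyl nitrogen is bonded: to the methylene carbon in one, to the methoxy-bearing carbon in the other.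

Which pairing should come with the lower barrier? The forecaster reasoned that the methoxy group would push electron density onto C8 and that C3 would be the end able to carry positive charge. The forecaster expected N6 to be the electrophilic site of the azide and N5 to take up negative charge next to the sulfonyl group. The forecaster argued that bonding C8 to N6 and C3 to N5 would align all these preferences. It reasoned that the other pairing would force C8 onto the deactivated sulfonyl nitrogen and would leave positive charge on the methylene carbon. The forecaster expected that the substituted carbon at substituted nitrogen path would have the lower barrier and that a clear gap would part it from the other path.

Energies are given in electronic energy at ωB97M-V/def2-TZVP//B3LYP-D3(BJ)/def2-SVP in the gas phase and a barrier is counted from the separated molecules, unless something else is named. The blind forecast that the substituted carbon at substituted nitrogen path would have the lower barrier holds: the barrier in electronic energy above the separated molecules at ωB97M-V/def2-TZVP//B3LYP-D3(BJ)/def2-SVP in the gas phase on the substituted carbon at terminal nitrogen path, 23.8 kcal/mol, is higher than that on the substituted carbon at substituted nitrogen path, 16.3 kcal/mol. As for the size of the separation, the blind forecast of 6.0 kcal/mol for the gap by which the substituted carbon at substituted nitrogen path would lie below the other, both barriers taken in electronic energy above the separated molecules at ωB97M-V/def2-TZVP//B3LYP-D3(BJ)/def2-SVP in the gas phase, came out 1.5 kcal/mol too small, which counts as a hit.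

How far have the forming bonds come at each transition state? Bond orders are Wiberg bond orders in the IAO basis, at B3LYP-D3(BJ)/def2-SVP. Take the pairing of the terminal nitrogen with the methoxy-bearing carbon. N5-C8 has covered 37% of the way to its product bond order at the transition state of the substituted carbon at terminal nitrogen path, and N6-C3 has covered 34% of the way to its product bond order. Read as a pair, N5-C8 and N6-C3 are about equally far along at the transition state of the substituted carbon at terminal nitrogen path.

Now the pairing of the sulfonyl nitrogen with the methoxy-bearing carbon. N5-C3 has covered 15% of the way to its product bond order at the transition state of the substituted carbon at substituted nitrogen path, and N6-C8 has covered 40% of the way to its product bond order. Comparing the two bonds of this pairing, at the transition state of the substituted carbon at substituted nitrogen path, N6-C8 is further along than N5-C3.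

With the bonds described, the two barriers go side by side. The substituted carbon at substituted nitrogen path is favoured over the substituted carbon at terminal nitrogen path, of the paths computed. The barrier in electronic energy above the separated molecules at ωB97M-V/def2-TZVP//B3LYP-D3(BJ)/def2-SVP in the gas phase of the substituted carbon at substituted nitrogen path lies 7.5 kcal/mol below that of the substituted carbon at terminal nitrogen path.

In what do the two transition states differ? Start with the extent of bond change: the mean share of their change in bond order that the two forming bonds have made at the transition state of the substituted carbon at substituted nitrogen path, 28%, is smaller than that at the transition state of the substituted carbon at terminal nitrogen path, 35%. Next comes the balance between the two forming bonds: the synchronicity at the transition state of the substituted carbon at substituted nitrogen path, 0.55, is smaller than that at the transition state of the substituted carbon at terminal nitrogen path, 0.97. And where on the path do they stand? The transition state is early in both paths.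

What of the two products? The reaction energy in electronic energy between the separate, relaxed molecules of the two sides at ωB97M-V/def2-TZVP//B3LYP-D3(BJ)/def2-SVP in the gas phase on the substituted carbon at terminal nitrogen path, -27.4 kcal/mol, and that on the substituted carbon at substituted nitrogen path, -26.7 kcal/mol, are about the same.

One further pair of barriers remains: the barrier in electronic energy above the separated molecules at B3LYP-D3(BJ)/def2-SVP in the gas phase on the substituted carbon at substituted nitrogen path, 7.8 kcal/mol, is lower than that on the substituted carbon at terminal nitrogen path, 15.2 kcal/mol.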